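Where on its path does the saddle point of the step `c1cc[c:2]([O:5]/[CH:8]=[N:7]/C2CCC2)cc1>>c1cc[c:2]([N:7](C2CCC2)[CH:8]=[O:5])cc1` lie, and where does that place the step within its class?

The bond C2-N7 has to form and the bond C2-O5 has to break, while O5-C8 rises to a double bond and C8-N7 drops to a single bond. The reactant `C(=N\C1CCC1)/Oc1ccccc1` is an imidate with a phenyl group on oxygen and a cyclobutyl group on nitrogen. The product `O=CN(c1ccccc1)C1CCC1` is a formamide whose nitrogen carries both of those groups. Reactant and product are isomers, and each is a neutral molecule with no formal charge. As drawn, from left to right, this step is a Chapman rearrangement.

The account starts at the migrating carbon. C2 is the ring carbon of the phenyl group that carries O5 in the reactant. The phenyl ring has six carbons and bears hydrogen at each of its five other positions, including the two ring carbons next to C2. O5 links that ring to C8. C8 bears a single hydrogen as its only substituent, and a double bond joins it to N7. N7 carries the cyclobutyl group and has no hydrogen.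

The cyclobutyl group is a saturated ring of four carbons. Its attachment carbon bears one hydrogen and has a methylene group on each side within the ring, and a third methylene group closes the ring opposite that carbon.

In the product, the phenyl group stands on N7, attached through C2. N7 is bonded to three carbons: C2, C8 and the attachment carbon of the cyclobutyl group. C8 keeps its hydrogen and carries O5 as a carbonyl oxygen, and O5 is bonded to C8 alone. The atoms O5, C8 and N7 stay linked as a chain in both structures, and the phenyl group moves from one end of that chain to the other.

How far a bond has come means the share that it has made of its change in Wiberg bond order between the path's two ends; energies are electronic, at B3LYP-D3(BJ)/def2-SVP, in the gas phase, counted from the minimum at the reactant end of the path. The barrier comes to 44.9 kcal/mol, the reaction energy to -18.2 kcal/mol. At the saddle point C2-N7 measures 1.90 Å (bond order 0.48) and C2-O5 measures 1.78 Å (bond order 0.52). The 126 steps of its class, computed alike, have a median of 46% for how far the two forming and breaking bonds have come at the saddle point, and eight of ten lie between 45% and 47%; here it is 48% on the mean: this step lies at the upper edge of that span, within a point of its end. These steps split at their median reaction energy, -18.7 kcal/mol: the more downhill half has its saddle points at a median of 46%, the other half at 46%: within a point of each other: in this class the two halves do not part; this step is of the less downhill half. Three classes, computed alike and ordered by their median reaction energies, each with that median and, behind it, the median of how far the bonds have come at its saddle points: an addition of a singlet carbene to an alkyne (a cyclopropene forms), 112 steps: -65.7 kcal/mol, 25%; this step's class, 126 steps: -18.7 kcal/mol, 46%; a [2+2] cycloreversion of a beta-lactone to a ketene and a carbonyl compound, 167 steps: +25.3 kcal/mol, 62%. On a next step of this step's class allow for one point to either side of the class's median: eight of ten or more of its steps lie within that.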